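What can you say about this barrier before anything is computed for this molecule? Start with the drawings. The reactant is `C[C:7](N)([CH2:4][OH:6])[CH2:2]O`, and the product is `C[C:7](N)([OH:6])[CH2:4][CH2:2]O`.

Look at C7. In the reactant it bears a methyl group, an amino group and two hydroxymethyl arms. One arm is C4 with the oxygen O6 on it. The other arm is C2 with its own oxygen. In the product O6 sits directly on C7, and C4 and C2 are joined into a two-carbon chain.

Which bonds must change? You can read four of them off the drawings. C4-C2 forms. C7-O6 forms. C7-C2 breaks. C4-O6 breaks. How are the reacting atoms arranged at the saddle point? C7, C4, O6 and C2 form a ring of four atoms there.

Now to the energies, and you need the convention for them: barriers are counted from the minimum at the reactant end of the path; unless something else is named they are given in electronic energy, in the gas phase, at ωB97M-V/def2-TZVP//B3LYP-D3(BJ)/def2-SVP. How high is the climb for this molecule? The path through that ring has a barrier of 95.5 kcal/mol in electronic energy above the minimum at the reactant end of the path at ωB97M-V/def2-TZVP//B3LYP-D3(BJ)/def2-SVP in the gas phase. And where does the path end? For the two end points the result is a reaction energy of -6.9 kcal/mol in electronic energy between the minima at the two ends of the path at ωB97M-V/def2-TZVP//B3LYP-D3(BJ)/def2-SVP in the gas phase.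

Go back to the opening question. What do you have in hand if this molecule has never been treated? You have the relatives of this reaction. What makes them one class, and how many are counted?

The class is defined by the bonds that form and break (C4-C2 and C7-O6 form, and C7-C2 and C4-O6 break), by one reactant molecule and by the RGD1 data set, computed anew at B3LYP-D3(BJ)/def2-SVP; nothing else is shared by rule. The numbers of the class are counted over the 57 reactions of this class from the RGD1 data set that we have computed anew, each with a path of our own that joins its two ends.

Where do their barriers lie? The anchor is a median barrier of the class of 86.7 kcal/mol in electronic energy above the minimum at the reactant end of the path. The spread around it is marked by a 10th-percentile barrier of the class of 81.9 kcal/mol and a 90th-percentile barrier of the class of 93.4 kcal/mol. The end points of the relatives give a median reaction energy of the class of -4.1 kcal/mol in electronic energy.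

What does the card say for our molecule when our molecule is taken out of the count? Here the class card's estimate of 86.6 kcal/mol for the barrier in electronic energy above the minimum at the reactant end of the path at ωB97M-V/def2-TZVP//B3LYP-D3(BJ)/def2-SVP in the gas phase, made without this reaction, came out 8.9 kcal/mol too low. How good is this way of estimating over the whole count? The test gives a mean absolute error of 4.1 kcal/mol for the card's own estimate of the barrier in electronic energy (the median of the other members), each member left out in turn.

The lengths come next. For the new carbon-carbon bond the card holds a median C4-C2 length of 2.15 Å at the transition states of the class and a 90th-percentile C4-C2 length of 2.33 Å. What does our own saddle point look like? The optimised structure has 2.09 Å for C4-C2 and 2.30 Å for C7-O6 and 2.30 Å for C7-C2 and 2.04 Å for C4-O6 at the transition state.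

How do the card's lengths compare, bond by bond? For the two forming bonds, the class card's estimate of 2.16 Å for C4-C2 at the transition state, made without this reaction, came out 0.07 Å too long, and the class card's estimate of 2.39 Å for C7-O6 at the transition state, made without this reaction, came out 0.09 Å too long. For the two breaking bonds, the class card's estimate of 2.23 Å for C7-C2 at the transition state, made without this reaction, came out 0.07 Å too short, and the class card's estimate of 2.18 Å for C4-O6 at the transition state, made without this reaction, came out 0.14 Å too long.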